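As drawn, `C=C[N:9]=[N+:8]=[N-:2].C[C:3]#[C:4]C1OCCO1>>C=C[n:9]1[n:8][n:2][c:3](C)[c:4]1C1OCCO1` places a vinyl group on N9 of the azide, a methyl group on C3 of the alkyne, and on C4 a carbon that carries two oxygen atoms. The step drawn here, read from left to right, is a 1,3-dipolar cycloaddition of an azide to an alkyne. The azide `C=C[N:9]=[N+:8]=[N-:2]` is a chain of three nitrogen atoms, N9, N8 and N2, with the formal positive charge on the inner atom N8 and the formal negative charge on the terminal atom N2; N9, the other end of the chain, is the atom joined to the vinyl group. The alkyne `C[C:3]#[C:4]C1OCCO1` has its triple bond between C3 and C4, and neither of these carbons bears hydrogen. The carbon on C4 lies in a dioxolane ring, between that ring's two oxygen atoms. Two bonds form, each from one end of the azide chain to one alkyne carbon: N9-C4 and N2-C3. New in the product `C=C[n:9]1[n:8][n:2][c:3](C)[c:4]1C1OCCO1` is a five-membered triazole ring. In it, N9 bears the vinyl group and C4 the dioxolane ring, while C3, bonded to N2, bears the methyl group. Both barriers are electronic energies in the gas phase, counted from the complex of the two partners, on geometries from B3LYP-D3(BJ)/def2-SVP. -2.4 kcal/mol: by so much this step's barrier moves from M06-2X/def2-TZVP, 25.8 kcal/mol, to ωB97M-V/def2-TZVP, 23.4 kcal/mol. The median move among 93 steps of its class computed alike is -2.4 kcal/mol; eight of ten are found in the span from -2.8 kcal/mol to -1.9 kcal/mol: this step lies inside that span. For a next step computed alike, put the ωB97M-V/def2-TZVP barrier at the M06-2X/def2-TZVP barrier plus the class's median, allowance 0.5 kcal/mol: in the class itself that held for eight of ten or more of the steps. The bare distance between this step's two barriers is 2.4 kcal/mol; once the median is added the distance is 0.0 kcal/mol (the sum: 23.4 kcal/mol): within the allowance. This step does not belong to the 93 steps counted.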